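I start at the reactant end of the path, where the new bonds do not exist yet. The reaction as drawn is `CC[C:1]#[N+:2][CH2-:8].C[C:4](C)=[CH:3]C(F)F>>CC[C:1]1=[N:2][CH2:8][C@H:3](C(F)F)[C:4]1(C)C`.

As drawn, from left to right, this step is a 1,3-dipolar cycloaddition of a nitrile ylide to an alkene.

I take the partners one at a time. One partner is `[CH2-:8][N+:2]#[C:1]CC`. C1 carries an ethyl group and is triply bonded to N2. N2 bears the formal positive charge. C8 is a methylene end bonded to N2, and it bears the formal negative charge. That is the chain of three atoms I need to keep in view: C1, N2, C8.

The other partner is `C[C:4](C)=[CH:3]C(F)F`. C4 holds two methyl groups. C3 holds one hydrogen and a difluoromethyl group. C4 and C3 share a double bond.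

Now I read the other side of the arrow: `CC[C:1]1=[N:2][CH2:8][C@H:3](C(F)F)[C:4]1(C)C`. It holds a five-membered ring. The ring runs through C1, N2, C8, C3 and C4. N2 sits between C1 and C8. C1 keeps its ethyl group. C4 keeps both methyl groups. C3 keeps its difluoromethyl group.

So I can write down the changes. C1-C4 forms. C8-C3 forms. C4-C3 drops to a single bond. C1-N2 drops from a triple to a double bond. I commit to that mapping and move on.

Next I fix my scales. Energies are given in electronic energy at B3LYP-D3(BJ)/def2-SVP in the gas phase and a barrier is counted from the complex of the two partners, unless something else is named. Also, charges are IAO charges and bond orders are Wiberg bond orders in the IAO basis.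

I look at the pair C1 and C4, and at the pair C8 and C3.

25% into the stretch of the path in which the bonds change, the electronic energy at B3LYP-D3(BJ)/def2-SVP in the gas phase stands at 9.3 kcal/mol above the complex of the two partners; C1-C4 is 2.52 Å long (bond order 0.14), C8-C3 is 2.71 Å long (0.11).

Where does the transition state lie?

The transition state comes at 36% of the stretch of the path in which the bonds change.

How high is it?

The calculation gives a barrier that comes to 10.1 kcal/mol above the complex of the two partners, in electronic energy at B3LYP-D3(BJ)/def2-SVP in the gas phase. Beside it stands a barrier that comes to 11.1 kcal/mol above the complex of the two partners, in electronic energy at ωB97M-V/def2-TZVP//B3LYP-D3(BJ)/def2-SVP in the gas phase.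

How far have the two forming bonds changed at that saddle point?

At the transition state the two forming bonds stand, on average, at 22% of their change in bond order; under 40% counts as early and over 60% as late, so it is early; the per cent of the stretch measures something else, the place on the way.

Do C1-C4 and C8-C3 change together or one after the other?

Along the path C1-C4 and C8-C3 change together.

I keep my eye on the same two pairs of atoms, C1 and C4, C8 and C3.

75% into the stretch of the path in which the bonds change, the electronic energy at B3LYP-D3(BJ)/def2-SVP in the gas phase stands at 14.6 kcal/mol below the complex of the two partners; C1-C4 is 1.98 Å long (bond order 0.73), C8-C3 is 1.99 Å long (0.76).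

The point at 75% of that stretch is not the path's end: its energy stands 48.4 kcal/mol above the minimum at the product end of the path.

The calculation arrives at a reaction energy that comes to -63.0 kcal/mol between the minima at the two ends of the path, in electronic energy at B3LYP-D3(BJ)/def2-SVP in the gas phase. This step's reaction energy is better taken from ωB97M-V/def2-TZVP, which on the same geometries gives -71.6 kcal/mol.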